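`C/[N+:7]([CH2-:9])=[CH:6]/C#N.C1CC1[C:3]#[CH:2]`

C6-C3 and C9-C2 are the two bonds that form in `C/[N+:7]([CH2-:9])=[CH:6]/C#N.C1CC1[C:3]#[CH:2]>>C[N:7]1[CH2:9][CH:2]=[C:3](C2CC2)[C@H:6]1C#N`. The step drawn here, read from left to right, is a 1,3-dipolar cycloaddition of an azomethine ylide to an alkyne.

Does any bond break? As drawn, none does: the new bonds are made at the expense of multiple bonds, and C3-C2, a triple bond in the alkyne, is a double bond in the product.

What is the molecule on the left that holds the nitrogen? The azomethine ylide `[CH2-:9]/[N+:7](C)=[CH:6]\C#N` has the chain C9, N7, C6. C9 is a methylene carbon with a formal negative charge, and N7 has a formal positive charge and a double bond to C6. N7 also carries a methyl group, and C6 carries one hydrogen and a cyano group.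

What is its partner? The alkyne `[CH:2]#[C:3]C1CC1` has a hydrogen on C2 and a cyclopropyl group on C3.

What stands on the right? The product `C[N:7]1[CH2:9][CH:2]=[C:3](C2CC2)[C@H:6]1C#N` is a five-membered ring of one nitrogen and four carbons, with one carbon-carbon double bond. N7 has no formal charge there and has three single bonds: to the methyl group, to C9 and to C6. C6 is a stereocentre, drawn with one configuration, and is bonded to C3, its hydrogen, its cyano group and N7.

Only the level of the energy changes: the geometries are those of B3LYP-D3(BJ)/def2-SVP; the comparison is of electronic energies in the gas phase; a reaction energy is the difference between the separate, relaxed molecules of the two sides. For this step the calculation gives a reaction energy of -71.5 kcal/mol at M06-2X/def2-TZVP and of -76.8 kcal/mol at ωB97M-V/def2-TZVP, a shift of -5.3 kcal/mol. Among the 482 steps counted for this class, the same change of level shifts the reaction energy by -5.5 kcal/mol in the median, by -6.7 kcal/mol to -4.3 kcal/mol in eight of ten; this step, one of those counted, lies inside that span. Given a further step of the class, the reaction energy at ωB97M-V/def2-TZVP is estimated as the one at M06-2X/def2-TZVP less 5.5 kcal/mol, give or take 1.2 kcal/mol (how far the span above reaches from its median); it is the shift's spread that the margin measures: how near either level comes to the true value is another matter. On this step: -71.5 kcal/mol less 5.5 kcal/mol gives -77.0 kcal/mol, against -76.8 kcal/mol at ωB97M-V/def2-TZVP; 0.2 kcal/mol apart, inside the margin.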